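`O=[N+]([O-])c1ccc(-c2cc[c:5](-[c:3]3[n:7][o:6][c:9](=O)[o:1]3)cc2)cc1`

C3 is the ring carbon that carries the aryl group, through C5. That aryl is a biphenyl, and its far ring bears a nitro group. C3 is also bonded to N7 and O1. N7 is bonded to O6, O6 to C9, and C9 to O1, and C9 carries a carbonyl oxygen as well. The heterocycle is a five-membered ring. Written out, the step is `O=[N+]([O-])c1ccc(-c2cc[c:5](-[c:3]3[n:7][o:6][c:9](=O)[o:1]3)cc2)cc1>>O=[C:9]=[O:6].O=[N+]([O-])c1ccc(-c2cc[c:5]([N:7]=[C:3]=[O:1])cc2)cc1`.

As drawn, from left to right, this step is a loss of carbon dioxide from a dioxazolone to an isocyanate (the Lossen type).

Now the bookkeeping across the arrow. C5-N7 forms, and C5-C3, N7-O6 and C9-O1 break. C5 moves from C3 onto N7. C9 leaves with O6 and its carbonyl oxygen as carbon dioxide, and C3 stays bonded to N7 and O1 in the isocyanate. C3-O1 rises to a double bond, and so does O6-C9.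

From the structures alone, what should this cost, and how should the saddle point look? The forecaster reasoned that N7-O6 was the weakest link and that breaking it would govern the barrier. It also thought that moving the aryl from carbon to nitrogen would add to the cost. The forecaster judged that the nitro group would make the aryl a somewhat poorer migrator, and that distance would attenuate the effect. The forecaster expected a barrier a little above that of a plain phenyl case. At the saddle point N7-O6 should be stretched well beyond a normal single bond, while C9-O1 should be only beginning to lengthen. The forecaster reasoned that loss of carbon dioxide would come once nitrogen had become electron-poor enough to attract the aryl. It concluded that N7-O6 would be the bond further along.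

Now the geometry. The starting ring has N7-O6 at 1.40 Å at the reactant end of the path and C9-O1 at 1.38 Å, with C5-C3 at 1.46 Å on the aryl side. The isocyanate has C5-N7 at 1.39 Å at the product end of the path. Between these two ends sits a saddle point with a single imaginary frequency of 423i cm-1. The optimised structure there has C5-N7 at 2.15 Å and C5-C3 at 1.53 Å and N7-O6 at 1.93 Å and C9-O1 at 2.12 Å at the transition state. On the nitrogen-oxygen distance, the forecast of 1.90 Å for N7-O6 is 0.03 Å shorter than the calculated value and counts as a hit. The forecast of 1.55 Å for C9-O1 is 0.57 Å shorter than the calculated value.

Charges are IAO charges and bond orders are Wiberg bond orders in the IAO basis, at B3LYP-D3(BJ)/def2-SVP. How far has each bond come? For the ring bonds, N7-O6 has made 65% of its change in bond order at the transition state, and C9-O1 has made 79% of its change in bond order. The bond order of C9-O1 at the transition state, 0.21, is smaller than that of N7-O6, 0.35. On the pair N7-O6 and C9-O1, the blind forecast that N7-O6 would be further along than C9-O1 at the transition state has the numbers leaning against it: they put C9-O1 ahead, though not by enough on every measure for a firm call. Around the aryl carbon, C5-N7 has made 15% of its change in bond order at the transition state, and C5-C3 has made 21% of its change in bond order. Then the sequence across the two sets of bonds. Along the path C5-N7 lags behind N7-O6, and along the path C9-O1 changes before C5-C3. The four forming and breaking bonds have made 45% of their change in bond order on average at the transition state, and this is a central transition state. Along the path the bonds change in one stage.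

How high is the climb? The level is ωB97X-D/def2-TZVP//B3LYP-D3(BJ)/def2-SVP in the gas phase and the energies are given in electronic energy, unless something else is named; a barrier is counted from the minimum at the reactant end of the path. This step has a 45.7 kcal/mol barrier in electronic energy above the minimum at the reactant end of the path at ωB97X-D/def2-TZVP//B3LYP-D3(BJ)/def2-SVP in the gas phase. The blind forecast of 33.0 kcal/mol for the barrier in electronic energy above the minimum at the reactant end of the path at ωB97X-D/def2-TZVP//B3LYP-D3(BJ)/def2-SVP in the gas phase lies 12.7 kcal/mol under the calculated value. And where does the step end? It closes with a reaction energy of -44.9 kcal/mol in electronic energy between the minima at the two ends of the path at ωB97X-D/def2-TZVP//B3LYP-D3(BJ)/def2-SVP in the gas phase.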